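`O=[c:2]1[o:7][n:4][c:6](-[c:5]2cccc(Cl)c2)[o:9]1`

Start with the drawing. The reactant is a five-membered ring that carries a chlorinated benzene ring. C2 bears a carbonyl oxygen and sits between O7 and O9. N4 is bonded to O7 on one side and doubly bonded to C6 on the other. C6 holds O9 and the aryl carbon C5. The step as drawn is `O=[c:2]1[o:7][n:4][c:6](-[c:5]2cccc(Cl)c2)[o:9]1>>O=[C:2]=[O:7].Clc1ccc[c:5]([N:4]=[C:6]=[O:9])c1`. As drawn, from left to right, this step is a loss of carbon dioxide from a dioxazolone to an isocyanate (the Lossen type). Reading the two sides, N4-O7, C2-O9 and C5-C6 break and C5-N4 forms, so the aryl carbon moves from C6 to N4. C2 leaves with O7 and its carbonyl oxygen as carbon dioxide. C6-O9 rises to a double bond, and O7-C2 rises to a double bond too. The chlorine stays on its ring, and no bond to it changes.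

What should that cost? The forecaster pictured the ring opening in one motion. It reasoned that the weak N4-O7 bond should govern the climb, with C2-O9 loosening in part. The forecaster reasoned that such a ring should survive isolation yet come apart on heating, and it judged the barrier from that. For the whole step, the forecaster expected a strong release of energy, since carbon dioxide and the two cumulated double bonds of the isocyanate would outweigh the bonds broken.

Now to the height of the climb. As a ground rule, barriers are counted from the reactant at its lowest located minimum; unless something else is named they are given in electronic energy, in the gas phase, at ωB97M-V/def2-TZVP//B3LYP-D3(BJ)/def2-SVP. This step faces a barrier of 45.1 kcal/mol in electronic energy above the reactant at its lowest located minimum at ωB97M-V/def2-TZVP//B3LYP-D3(BJ)/def2-SVP in the gas phase. The blind forecast of 33.0 kcal/mol for the barrier in electronic energy above the reactant at its lowest located minimum at ωB97M-V/def2-TZVP//B3LYP-D3(BJ)/def2-SVP in the gas phase came out 12.1 kcal/mol too low. That is the bare electronic figure, the starting point for the other kinds of energy. With zero-point energy counted, the step shows a barrier of 41.8 kcal/mol in electronic energy with zero-point energy above the reactant at its lowest located minimum at ωB97M-V/def2-TZVP//B3LYP-D3(BJ)/def2-SVP in the gas phase. The enthalpy of activation is the difference in heat content between the saddle point and the reactant, the electronic energy plus zero-point and thermal corrections. In those terms the step needs a barrier of 42.6 kcal/mol in enthalpy above the reactant at its lowest located minimum at ωB97M-V/def2-TZVP//B3LYP-D3(BJ)/def2-SVP in the gas phase. The harmonic treatment gives a barrier of 40.4 kcal/mol in free energy (harmonic, 1 atm) above the reactant at its lowest located minimum at ωB97M-V/def2-TZVP//B3LYP-D3(BJ)/def2-SVP in the gas phase. The same treatment at the other standard state gives a barrier of 40.4 kcal/mol in free energy (harmonic, 1 M) above the reactant at its lowest located minimum at ωB97M-V/def2-TZVP//B3LYP-D3(BJ)/def2-SVP in the gas phase. With the low modes handled after Grimme, the step needs a barrier of 40.9 kcal/mol in free energy (low modes after Grimme, 1 atm) above the reactant at its lowest located minimum at ωB97M-V/def2-TZVP//B3LYP-D3(BJ)/def2-SVP in the gas phase. That treatment at the other standard state leaves a barrier of 40.9 kcal/mol in free energy (low modes after Grimme, 1 M) above the reactant at its lowest located minimum at ωB97M-V/def2-TZVP//B3LYP-D3(BJ)/def2-SVP in the gas phase.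

That leaves where the step leads. The path ends at a reaction energy of -46.4 kcal/mol in electronic energy between the minima at the two ends of the path at B3LYP-D3(BJ)/def2-SVP in the gas phase. The same two ends show a reaction energy of -41.4 kcal/mol in electronic energy between the minima at the two ends of the path at ωB97M-V/def2-TZVP//B3LYP-D3(BJ)/def2-SVP in the gas phase. The separated products show a reaction energy of -38.6 kcal/mol in electronic energy between the separate, relaxed molecules of the two sides at ωB97M-V/def2-TZVP//B3LYP-D3(BJ)/def2-SVP in the gas phase. The blind forecast of -62.0 kcal/mol for the reaction energy in electronic energy between the separate, relaxed molecules of the two sides at ωB97M-V/def2-TZVP//B3LYP-D3(BJ)/def2-SVP in the gas phase came out 23.4 kcal/mol too low.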